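The question: what happens at the labelled atoms of `C/[N:6]=[N+:5](\C)[N-:3]C(=O)C(F)(F)F.O=[N+]([O-])[CH:8]=[CH2:9]>>C[N:6]1[N:5](C)[N:3](C(=O)C(F)(F)F)[C@@H:8]([N+](=O)[O-])[CH2:9]1`, and what barrier does the calculation give for this step?

In the nitrogen chain on the left, N3 carries a trifluoroacetyl group through its carbonyl carbon, while N5 and N6 each carry a methyl group; on the alkene, C8 carries a nitro group and one hydrogen, and C9 is a methylene end with two hydrogens.

As drawn, from left to right, this step is a 1,3-dipolar cycloaddition of an azimine to an alkene.

The azimine `C/[N:6]=[N+:5](\C)[N-:3]C(=O)C(F)(F)F` is an open chain of three nitrogens, with N6 doubly bonded to N5 and N5 singly bonded to N3. N5 bears a formal positive charge and N3 a formal negative charge. The alkene `[CH2:9]=[CH:8][N+](=O)[O-]` is nitroethene, with its double bond between C8 and C9. Two bonds form: N6-C9 forms between the methyl-bearing nitrogen end of the azimine and the methylene end of the alkene, and N3-C8 forms between the acylated nitrogen and the carbon with the nitro group. N6-N5 drops to a single bond, and C9-C8 drops to a single bond. The product `C[N:6]1[CH2:9][C@H:8]([N+](=O)[O-])[N:3](C(=O)C(F)(F)F)[N:5]1C` is a saturated five-membered ring of three nitrogens in a row and two carbons. Each of its three nitrogens is neutral, and the formal charges on N5 and N3 are gone. C8 is a stereocentre in the product, bearing hydrogen, the nitro group, N3 and C9.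

The zero of every barrier is the separated molecules; every structure stays as optimised in the gas phase; a solvent model changes the energy alone; the barriers told here are electronic energies, all at B3LYP-D3(BJ)/def2-SVP. For this step a barrier of 4.0 kcal/mol in a conductor-like polarizable continuum model of acetonitrile stands beside one of 2.3 kcal/mol in the SMD (solvation model based on density) continuum model of acetonitrile, and the shift is -1.7 kcal/mol. In the class as counted, 224 steps, the median of the shifts is -0.7 kcal/mol, and -1.2 kcal/mol to -0.3 kcal/mol is the span of eight in ten; this step, itself counted, lies below that span. Should a further step of the class come up, its barrier in the conductor-like model of acetonitrile less 0.7 kcal/mol stands for the one in the SMD model of acetonitrile; the margin on that is 0.5 kcal/mol (so far does the span reach from its median); such a margin leaves each model's own error aside; with 0.5 kcal/mol of margin on 0.7 kcal/mol, eight cases of ten share the sign of the shift, while its size runs from -1.2 kcal/mol to -0.3 kcal/mol. Carried out on this step, the rule gives 4.0 kcal/mol less 0.7 kcal/mol, that is 3.3 kcal/mol; in the SMD model of acetonitrile the calculation finds 2.3 kcal/mol, and that leaves 1.0 kcal/mol, outside the margin; without the 0.7 kcal/mol of the rule the gap is 1.7 kcal/mol. On the same geometries the more reliable ωB97M-V/def2-TZVP puts this step's gas-phase barrier 7.6 kcal/mol higher than B3LYP-D3(BJ)/def2-SVP does.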